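Take the two molecules as drawn. In `[O:5]=[C:9]=[CH:8][C:6](=[O:10])C1CCCC1` a cyclopentyl ring sits on the carbonyl carbon C6, which also carries O10. Next to C6 stands C8, which bears one hydrogen and is double-bonded to the ketene carbon C9, and C9 carries O5. In `[CH:2]#[C:7]C` the triple bond C7-C2 has a methyl group on C7 and a hydrogen on C2. With labels on the reacting atoms, the step is `C1CCC([C:6]([CH:8]=[C:9]=[O:5])=[O:10])C1.C[C:7]#[CH:2]>>C[c:7]1[o:10][c:6](C2CCCC2)[cH:8][c:9](=[O:5])[cH:2]1`.

The step drawn here, read from left to right, is a [4+2] cycloaddition of an alpha-oxoketene with an alkyne to a 4H-pyran-4-one.

Two bonds form. O10-C7 ties the carbonyl oxygen to the alkyne carbon with the methyl group, and C9-C2 ties the ketene carbon to the alkyne carbon with the hydrogen. The product `C[c:7]1[cH:2][c:9](=[O:5])[cH:8][c:6](C2CCCC2)[o:10]1` has a six-membered ring with one oxygen in it, and the cyclopentyl ring stays on C6.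

How high is the barrier of this step? Is that one number or several, and how does it shift from one kind of energy to the next? Where does the step end?

To put a number on it, energies are given in electronic energy at ωB97M-V/def2-TZVP//B3LYP-D3(BJ)/def2-SVP in the gas phase, unless something else is named, and a barrier is counted from the complex of the two partners. On that footing the calculation finds a 24.8 kcal/mol barrier in electronic energy above the complex of the two partners at ωB97M-V/def2-TZVP//B3LYP-D3(BJ)/def2-SVP in the gas phase. With zero-point energy included, the step carries a 25.0 kcal/mol barrier in electronic energy with zero-point energy above the complex of the two partners at ωB97M-V/def2-TZVP//B3LYP-D3(BJ)/def2-SVP in the gas phase. Enthalpy is the next kind of energy, and there the step has a 23.8 kcal/mol barrier in enthalpy above the complex of the two partners at ωB97M-V/def2-TZVP//B3LYP-D3(BJ)/def2-SVP in the gas phase. Free energy comes after that, with a 27.8 kcal/mol barrier in free energy (harmonic, 1 atm) above the complex of the two partners at ωB97M-V/def2-TZVP//B3LYP-D3(BJ)/def2-SVP in the gas phase. Seen as a shift at the geometry level, going from electronic energy to free energy (harmonic, 1 atm) at B3LYP-D3(BJ)/def2-SVP in the gas phase raises the barrier, counted from the complex of the two partners, by 3.0 kcal/mol.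

The treatment of low modes after Grimme gives each vibration an entropy between that of a harmonic oscillator and that of a free rotor, closer to the rotor the softer the vibration, and it leaves zero-point energy and enthalpy harmonic. Treated that way, the step has a 26.6 kcal/mol barrier in free energy (low modes after Grimme, 1 atm) above the complex of the two partners at ωB97M-V/def2-TZVP//B3LYP-D3(BJ)/def2-SVP in the gas phase.

The standard state is the remaining choice. The harmonic treatment then comes to a 27.8 kcal/mol barrier in free energy (harmonic, 1 M) above the complex of the two partners at ωB97M-V/def2-TZVP//B3LYP-D3(BJ)/def2-SVP in the gas phase. The Grimme treatment comes to a 26.6 kcal/mol barrier in free energy (low modes after Grimme, 1 M) above the complex of the two partners at ωB97M-V/def2-TZVP//B3LYP-D3(BJ)/def2-SVP in the gas phase.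

The path has a reaction energy in electronic energy between the minima at the two ends of the path at B3LYP-D3(BJ)/def2-SVP in the gas phase that comes to -57.6 kcal/mol. The step has a reaction energy in electronic energy between the minima at the two ends of the path at ωB97M-V/def2-TZVP//B3LYP-D3(BJ)/def2-SVP in the gas phase that comes to -53.9 kcal/mol.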